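`C[Si](C)(C)[C:12]1=[CH:4][CH2:1][CH2:3][CH:10]=[CH:8]1.[CH:13]#[CH:5]`

A trimethylsilyl group sits on ring carbon C12 in the reaction as drawn, `C[Si](C)(C)[C:12]1=[CH:4][CH2:1][CH2:3][CH:10]=[CH:8]1.[CH:13]#[CH:5]>>C[Si](C)(C)[c:12]1[cH:4][cH:1][cH:3][cH:10][cH:8]1.[CH2:13]=[CH2:5]`. As drawn, from left to right, this step is a transfer of two hydrogens from a cyclohexadiene to an alkyne, drawn as one step. Going round the six-membered ring of the silyl compound, the atoms are C12, C4, C1, C3, C10 and C8. C12 is double-bonded to C4 and C10 to C8, and the single bond C8-C12 joins those two double bonds. C1 and C3 are neighbouring methylene carbons, each with two hydrogens. The silyl group stands on neither of them: C4, with one hydrogen, lies between C12 and C1, and C10, also with one hydrogen, sits next to C3. H1 on C1 and H3 on C3 are the hydrogens that react. The partner is acetylene, with C13 triple-bonded to C5 and one hydrogen on each of those carbons. In the same step H1-C1 breaks and C3-H3 breaks, while H1-C13 forms and H3-C5 forms. What is new on the right is a benzene ring, in which C1-C3, C1-C4, C3-C10 and C8-C12 gain double-bond character and C1 and C3 bear one hydrogen each, and ethene, in which C13-C5 is a double bond, with the former H1 on C13 and the former H3 on C5 beside the hydrogen each carbon had. In the steps of this class two molecules meet at the saddle point; either barrier is a height above the separated molecules; energies, harmonic frequencies and geometries are from B3LYP-D3(BJ)/def2-SVP, each gas ideal, 1 atm, 298.15 K. To reach a free energy of activation the electronic barrier is corrected for zero-point energy, for thermal enthalpy and, through minus the temperature times its change, for entropy. On this step a correction of +7.1 kcal/mol links the electronic barrier, 22.7 kcal/mol, to the barrier in free energy, 29.8 kcal/mol. The entropy term alone comes to +10.6 kcal/mol: at the saddle point two molecules move as one unit, and free motion has turned into vibration. The corrections of 46 counted steps of the class have a median of +7.6 kcal/mol; four fifths lie from +7.1 kcal/mol to +9.1 kcal/mol; the step told here lies at the lower end of that range. Add 7.6 kcal/mol to a further step's electronic barrier to estimate its barrier in free energy; of the class's counted steps at least four in five lay within the margin, 1.5 kcal/mol. Applied here the rule yields 30.3 kcal/mol, the calculation 29.8 kcal/mol; that leaves 0.5 kcal/mol, which is inside the margin. B3LYP-D3(BJ)/def2-SVP puts this step's electronic barrier too low: on the same geometries ωB97M-V/def2-TZVP gives 33.6 kcal/mol.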